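The bonds to be made in `C=C[C:1]#[N+:9][O-:7].c1coc([CH:6]=[O:4])n1>>C=C[C:1]1=[N:9][O:7][C@@H:6](c2ncco2)[O:4]1` are C1-O4 and O7-C6. The step drawn here, read from left to right, is a 1,3-dipolar cycloaddition of a nitrile oxide to a carbonyl group. The left side has two molecules. In `C=C[C:1]#[N+:9][O-:7]`, C1 carries a vinyl group and is triply bonded to N9; N9 bears a formal positive charge, and its neighbour O7 a formal negative charge. In `[O:4]=[CH:6]c1ncco1`, an aldehyde, the carbonyl carbon C6 carries one hydrogen and is double bonded to O4; its remaining substituent is an oxazole ring, attached through the ring carbon that lies between the ring oxygen and the ring nitrogen. The right side is one molecule, `C=C[C:1]1=[N:9][O:7][C@@H:6](c2ncco2)[O:4]1`. C1-O4 joins the carbon of the nitrile oxide to the carbonyl oxygen, and O7-C6 joins the oxygen of the nitrile oxide to the carbonyl carbon. The new five-membered ring runs through C1, N9, O7, C6 and O4: two carbons, one nitrogen and two oxygens. No pair of bonded atoms comes apart. C1-N9 drops from a triple to a double bond, and O4-C6 drops to a single bond. Both formal charges are gone. C6 bears four different groups, namely hydrogen, O4, O7 and the oxazole ring, and the product is drawn with one configuration at this stereocentre. One set of geometries, optimised at B3LYP-D3(BJ)/def2-SVP, serves both levels; reaction energies are differences between the separate, relaxed molecules of the two sides; the comparison is of electronic energies in the gas phase. The reaction energy of this step is -30.8 kcal/mol at B3LYP-D3(BJ)/def2-SVP, -27.2 kcal/mol at B3LYP-D3(BJ)/def2-TZVP: the reaction energy shifts by +3.6 kcal/mol. Within the class, over 73 counted steps, the shift has a median of +3.9 kcal/mol, eight of ten from +2.8 kcal/mol to +4.9 kcal/mol; among those counted, this step lies inside that span. As to a further step of the class, the estimate of the reaction energy at B3LYP-D3(BJ)/def2-TZVP is the value at B3LYP-D3(BJ)/def2-SVP plus 3.9 kcal/mol, with a margin of 1.1 kcal/mol, that span's farthest reach from its median; what the margin covers is the shift's spread among the counted steps, not the error of either level. Worked on this step, -30.8 kcal/mol plus 3.9 kcal/mol makes -26.9 kcal/mol; the calculation at B3LYP-D3(BJ)/def2-TZVP has -27.2 kcal/mol; 0.3 kcal/mol apart, inside the margin. B3LYP-D3(BJ)/def2-TZVP puts this step's reaction energy too high: on the same geometries ωB97M-V/def2-TZVP gives -39.7 kcal/mol.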